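Reactant end of the path, every bond still as drawn: an open chain, `[CH2:4]=[CH:8]/[CH:7]=[CH:6]\[C:2](=[O:5])C(OC)OC`. Read it from the oxygen. O5 is doubly bonded to C2, the ketone carbon; C2 is singly bonded to C6; C6 and C7 share a double bond; C7 is singly bonded to C8; C8 and C4 share another carbon-carbon double bond, with C4 a methylene end. So six atoms, O5, C2, C6, C7, C8 and C4, sit in one unbranched run, double and single bonds alternating along it. The double bond between C6 and C7 is drawn cis, with C2 and C8 on the same side of it. The whole step as drawn is `COC(OC)[C:2](/[CH:6]=[CH:7]\[CH:8]=[CH2:4])=[O:5]>>COC(OC)[C:2]1=[CH:6][CH:7]=[CH:8][CH2:4][O:5]1`.

As drawn, from left to right, this step is a 6 pi electrocyclic ring closure.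

Now the account of the bonds. O5 and C4 stand at the two ends of the run and share no bond in the reactant. The product is a six-membered ring with one oxygen in it, `COC(OC)[C:2]1=[CH:6][CH:7]=[CH:8][CH2:4][O:5]1`. C4-O5 forms, and it is the one new bond; nothing breaks outright. The rest is a reshuffling along the chain. C2-O5 drops to a single bond. C6-C2 rises to a double bond. C7-C6 drops to a single bond. C8-C7 rises to a double bond. C4-C8 drops to a single bond. Going round the product ring: O5, C2, C6, C7, C8, C4, and back to O5, with the double bonds between C2 and C6 and between C7 and C8. The run holds three double bonds in the reactant, and the ring holds two in the product.

What the reacting atoms carry, note for later: C2 bears the dimethoxymethyl group, one carbon with a hydrogen and two methoxy groups, attached by a single bond that stays outside the changes. C6, C7 and C8 carry one hydrogen each, and C4 carries two hydrogens at both ends of the step. So the one group other than hydrogen on these six atoms stands on C2, right next to O5 and C6.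

Energies are electronic, at B3LYP-D3(BJ)/def2-SVP in the gas phase, counted from the minimum at the reactant end of the path; how far a bond has come means the share made of its change in Wiberg bond order between the path's two ends. The barrier comes to 16.4 kcal/mol, the reaction energy to -5.3 kcal/mol. The saddle point in numbers: C4-O5 1.97 Å (bond order 0.39). 38%: so far the forming bond has come at the saddle point; over 174 steps of the class, computed alike, the median is 40%, and the middle eight tenths run from 37% to 41%: this step lies at the lower edge of that span, within a point of its end. Up to a reaction energy of -22.7 kcal/mol, their median, these steps make up the more downhill half, with saddle points at a median of 41%; the other half at 39%: 2 points apart, the more downhill half the further along, but step by step the tie is weak (a correlation of -0.45 between reaction energy and progress; short of -0.50): in this class the two halves do not part clearly; this step is of the less downhill half. Its class beside two others computed alike, in the order of their median reaction energies; each gives that median and the median of how far the bonds have come at the saddle points: 274 steps of the kind a retro-Diels-Alder loss of dinitrogen from a 3,6-dihydropyridazine to a diene: -31.5 kcal/mol, 38%; this step's own class, 174 steps: -22.7 kcal/mol, 40%; 409 steps of the kind a retro-hetero-Diels-Alder loss of carbon dioxide from a 3,6-dihydro-2-pyranone to a diene: -0.4 kcal/mol, 53%. In this step's class the bonds have come within 3 points of the class's median in eight of ten or more of the steps: so much to allow for on a next step of the class.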